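Which bonds are gone and which are new once this ring has lost its sulfur?

Start with the groups at the reacting atoms in the step as drawn: `O=[S:8]1(=O)[CH2:7][CH:6]=[C:4](c2ccc(F)cc2)[CH2:2]1>>O=[S:8]=O.Fc1ccc([C:4]([CH:6]=[CH2:7])=[CH2:2])cc1`. The step drawn here, read from left to right, is a cheletropic loss of sulfur dioxide from a 3-sulfolene to a diene.

The reactant, `O=[S:8]1(=O)[CH2:7][CH:6]=[C:4](c2ccc(F)cc2)[CH2:2]1`, is a five-membered ring of one sulfur and four carbons. Its sulfur, S8, carries two oxygens, each drawn with a double bond, and it is bonded to two methylene carbons, C7 and C2. Next to C7 stands C6, a carbon with one hydrogen. Next to C2 stands C4, which carries a phenyl ring with fluorine in the para position. C6 and C4 share the ring's double bond. The other side of the arrow holds two separate molecules. One is sulfur dioxide, `O=[S:8]=O`, made of S8 and its two oxygens. The other is the diene `[CH2:7]=[CH:6][C:4](=[CH2:2])c1ccc(F)cc1`, whose open carbon chain runs C2, C4, C6, C7, with a methylene group at each end. Two bonds break, C7-S8 and C2-S8. On the product side, C7-C6 rises to a double bond, C4-C2 rises to a double bond, and C6-C4 drops to a single bond.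

Both levels are run on one set of geometries, from B3LYP-D3(BJ)/def2-SVP; reaction energies are differences between the separate, relaxed molecules of the two sides; all energies are electronic energies in the gas phase. From B3LYP/def2-SVP to B3LYP-D3(BJ)/def2-SVP this step's reaction energy goes from 3.3 kcal/mol to 9.4 kcal/mol, a shift of +6.1 kcal/mol. Over 493 counted steps of this class, the median shift is +7.6 kcal/mol and eight of ten fall between +6.3 kcal/mol and +10.1 kcal/mol; among those counted, this step lies under that span. For a further step in this class, the reaction energy at B3LYP-D3(BJ)/def2-SVP is estimated as the one at B3LYP/def2-SVP plus 7.6 kcal/mol, give or take 2.5 kcal/mol, that span's farthest reach from its median; that margin is on the change of level alone. This step by the rule: 3.3 kcal/mol plus 7.6 kcal/mol comes to 10.9 kcal/mol; at B3LYP-D3(BJ)/def2-SVP the calculation gives 9.4 kcal/mol; the difference, 1.5 kcal/mol, is inside the margin; a step beyond the span's end nearer the median can still lie inside the margin, which is the span's longer side. This step's reaction energy is better taken from ωB97M-V/def2-TZVP, which on the same geometries gives +18.4 kcal/mol.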